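`CC[N-:7]/[N+:2](C)=[N:3]/C.C[CH:5]=[CH2:4]`

Notes to self on an N7 swap. Start with the drawing of the ethyl case: `CC[N-:7]/[N+:2](C)=[N:3]/C.C[CH:5]=[CH2:4]>>CC[N:7]1[N:2](C)[N:3](C)[C@@H:5](C)[CH2:4]1`. N7 carries the ethyl group and a formal negative charge. N2, the middle atom, carries a methyl group and the formal positive charge, and N3 carries a methyl group too. Propene brings C5, which bears its methyl group, and the methylene end C4. The new bonds are N3-C5 and N7-C4, and the product is a ring of five atoms. N3-N2 drops to a single bond, and so does C5-C4. The other member starts from `C/[N:3]=[N+:2](\C)[N-:7]C(=O)C(F)(F)F`, with trifluoroacetyl on N7 in place of ethyl. The one change sits directly on N7, an atom that takes a new bond.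

The forecaster reasoned that ethyl would leave N7 with a high-lying occupied orbital and that this orbital would govern the reaction through the empty orbital of propene. It reasoned that trifluoroacetyl would draw the N7 lone pair into the carbonyl and that the trifluoromethyl group would pull that orbital down further. The forecaster argued that propene could not compensate through the inverse interaction and that the weakened interaction would raise the barrier. The forecaster concluded that the ethyl member would have the lower barrier and that the other would lie above it by a definite gap.

Unless something else is named, barriers are counted from the separated molecules and given in electronic energy, in the gas phase, at ωB97M-V/def2-TZVP//B3LYP-D3(BJ)/def2-SVP. The blind forecast that the ethyl member would have the lower barrier does not hold: the barrier in electronic energy above the separated molecules at ωB97M-V/def2-TZVP//B3LYP-D3(BJ)/def2-SVP in the gas phase for the trifluoroacetyl member, 10.8 kcal/mol, is lower than that for the ethyl member, 18.7 kcal/mol. As to the size of the difference, the blind forecast of 4.0 kcal/mol for the gap by which the ethyl member would lie below the other, both barriers taken in electronic energy above the separated molecules at ωB97M-V/def2-TZVP//B3LYP-D3(BJ)/def2-SVP in the gas phase, came out 11.9 kcal/mol too large. In the calculation, the barrier in electronic energy above the separated molecules at ωB97M-V/def2-TZVP//B3LYP-D3(BJ)/def2-SVP in the gas phase of the ethyl member lies 7.9 kcal/mol above that of the trifluoroacetyl member. Energies taken directly from the method used for the geometries give a second comparison: the barrier in electronic energy above the separated molecules at B3LYP-D3(BJ)/def2-SVP in the gas phase for the trifluoroacetyl member, 3.8 kcal/mol, is lower than that for the ethyl member, 14.1 kcal/mol.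

Now the transition states. Bond orders are Wiberg bond orders in the IAO basis and charges are IAO charges, at B3LYP-D3(BJ)/def2-SVP. The bond to ask about next is N7-C4, at the atom that bears the changed group. Here N7-C4 has covered 40% of the way to its product bond order at the transition state of the ethyl member, and N7-C4 has covered 35% of the way to its product bond order at the transition state of the trifluoroacetyl member. Within each member, the two new bonds compare like this: N7-C4 and N3-C5 are about equally far along at the transition state of the ethyl member, and at the transition state of the trifluoroacetyl member, N3-C5 and N7-C4 are about equally far along. The two members are about the same in the share of its change in bond order that N3-C5 has made, the charge on N7 and the charge on C5, all at the transition state.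

The remaining contrasts come next. At the alkene's methylene end, the charge on C4 at the transition state of the trifluoroacetyl member, -0.26 e, is more positive than that at the transition state of the ethyl member, -0.29 e. For the finished ring, the reaction energy in electronic energy between the separate, relaxed molecules of the two sides at ωB97M-V/def2-TZVP//B3LYP-D3(BJ)/def2-SVP in the gas phase for the trifluoroacetyl member, -45.6 kcal/mol, is lower than that for the ethyl member, -36.5 kcal/mol. Back at the transition state, at the other end of the dipole, the charge on N3 at the transition state of the trifluoroacetyl member, -0.21 e, is more positive than that at the transition state of the ethyl member, -0.26 e.

Does the charge on N3 at the transition state go along with the barrier in this pair?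

In this pair the lower barrier in electronic energy above the separated molecules at ωB97M-V/def2-TZVP//B3LYP-D3(BJ)/def2-SVP in the gas phase goes with the less negative charge on N3 at the transition state.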